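`CC[c:8]1o[cH:4][cH:3][cH:9]1.C1COC([CH:5]=[O:6])O1`

What happens to the addition of an aldehyde across a furan ring when the group on C8 is exchanged, ethyl for acetamido?

The ring of atoms in which the bonds change has six members: C8, C9, C3 and C4 from the furan `CC[c:8]1o[cH:4][cH:3][cH:9]1`, and C5 and O6 from the aldehyde `C1COC([CH:5]=[O:6])O1`. The whole reaction, drawn for the ethyl member, is `CC[c:8]1o[cH:4][cH:3][cH:9]1.C1COC([CH:5]=[O:6])O1>>CC[C@:8]12O[C@H:4]([CH:3]=[CH:9]1)[C@H:5](C1OCCO1)[O:6]2`. Two bonds form in it, C4-C5 and C8-O6. C5-O6 drops to a single bond, and C3-C9 rises to a double bond. The acetamido member differs in one group alone: its furan is `CC(=O)N[c:8]1o[cH:4][cH:3][cH:9]1`. In both members that group sits on C8, an atom that gains a bond in the step.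

Two questions are open. How high is each barrier, and what does the exchange do to it? What becomes of C8-O6, the new bond at the substituted atom, and of C4-C5, the new bond at the other end of the furan?

The setting, unless another is named: electronic energy, ωB97M-V/def2-TZVP//B3LYP-D3(BJ)/def2-SVP, the gas phase, with a barrier measured from the separated molecules. The barrier comes first: going from the ethyl member to the acetamido member lowers the barrier in electronic energy above the separated molecules at ωB97M-V/def2-TZVP//B3LYP-D3(BJ)/def2-SVP in the gas phase by 4.0 kcal/mol, from 15.5 kcal/mol to 11.5 kcal/mol.

Now the transition states, one bond at a time. By bond order is meant the Wiberg bond order in the IAO basis, at B3LYP-D3(BJ)/def2-SVP. The bond to open with is C8-O6, on the atom that carries the group. For this bond, C8-O6 has covered 34% of the way to its product bond order at the transition state of the ethyl member, and C8-O6 has covered 29% of the way to its product bond order at the transition state of the acetamido member. The next bond is C4-C5, two bonds from C8 by way of the ring oxygen. Here C4-C5 has covered 67% of the way to its product bond order at the transition state of the ethyl member, while C4-C5 has covered 72% of the way to its product bond order at the transition state of the acetamido member. Within each member the two bonds can be ranked: C4-C5 is further along than C8-O6 at the transition state of the ethyl member, and at the transition state of the acetamido member, C4-C5 is further along than C8-O6. Taking the pair of bonds as one, the mean share of their change in bond order that the two forming bonds have made at the transition state of the ethyl member, 50%, and that at the transition state of the acetamido member, 51%, are about the same.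

How evenly do the two bonds change? The calculation has it that the synchronicity at the transition state of the ethyl member, 0.68, is larger than that at the transition state of the acetamido member, 0.58. Placed on the path, the transition state is central in both members.

Where does the step end? The reaction energy in electronic energy between the separate, relaxed molecules of the two sides at ωB97M-V/def2-TZVP//B3LYP-D3(BJ)/def2-SVP in the gas phase for the ethyl member, -4.7 kcal/mol, is higher than that for the acetamido member, -6.2 kcal/mol.

One comparison remains, the barrier again: the barrier in electronic energy above the separated molecules at B3LYP-D3(BJ)/def2-SVP in the gas phase for the ethyl member, 12.7 kcal/mol, is higher than that for the acetamido member, 8.7 kcal/mol.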